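`F/C=C/[CH:9]=[CH:8]\[CH:4]=[C:2](\F)[CH3:6]`

Let us put this one on the board and look at it slowly. C2 carries a fluorine atom and the methyl carbon C6, and H6 is one of the hydrogens on that methyl carbon. At the far end of the chain, C9 carries a vinyl arm that ends in a second fluorine atom, and C4 and C8 stand between C2 and C9. The reaction as drawn is `F/C=C/[CH:9]=[CH:8]\[CH:4]=[C:2](\F)[CH3:6]>>F/C=C/[CH2:9]/[CH:8]=[CH:4]\[C:2](F)=[CH2:6]`. As drawn, from left to right, this step is a [1,5]-sigmatropic hydrogen shift. Reading the two sides against each other, we see H6-C6 break and H6-C9 form. C6-C2 rises to a double bond, C2-C4 drops to a single bond, C4-C8 rises to a double bond, and C8-C9 drops to a single bond.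

What do we write beside the saddle point of this step? How high is it, and what happens to that figure when we change the kind of energy or the place where we begin counting?

We fix our convention now: barriers are counted from the reactant at its lowest located minimum; unless something else is named they are given in electronic energy, in the gas phase, at ωB97M-V/def2-TZVP//B3LYP-D3(BJ)/def2-SVP. In those terms, the calculation finds a barrier in electronic energy above the reactant at its lowest located minimum at ωB97M-V/def2-TZVP//B3LYP-D3(BJ)/def2-SVP in the gas phase that comes to 45.9 kcal/mol.

Now we walk through the kinds of energy, starting from this bare electronic figure. Zero-point vibrations come in next, and the board carries a barrier in electronic energy with zero-point energy above the reactant at its lowest located minimum at ωB97M-V/def2-TZVP//B3LYP-D3(BJ)/def2-SVP in the gas phase that comes to 42.8 kcal/mol. Beside it we note that going from electronic energy to electronic energy with zero-point energy at B3LYP-D3(BJ)/def2-SVP in the gas phase lowers the barrier, counted from the reactant at its lowest located minimum, by 3.1 kcal/mol.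

The enthalpy of activation is the difference in enthalpy, at a given temperature, between the saddle point and the reactant. For this step we write down a barrier in enthalpy above the reactant at its lowest located minimum at ωB97M-V/def2-TZVP//B3LYP-D3(BJ)/def2-SVP in the gas phase that comes to 42.1 kcal/mol. Here we note that going from electronic energy to enthalpy at B3LYP-D3(BJ)/def2-SVP in the gas phase lowers the barrier, counted from the reactant at its lowest located minimum, by 3.8 kcal/mol.

The free energy comes next, and we have a barrier in free energy (harmonic, 1 atm) above the reactant at its lowest located minimum at ωB97M-V/def2-TZVP//B3LYP-D3(BJ)/def2-SVP in the gas phase that comes to 43.9 kcal/mol. Again we note that going from electronic energy to free energy (harmonic, 1 atm) at B3LYP-D3(BJ)/def2-SVP in the gas phase lowers the barrier, counted from the reactant at its lowest located minimum, by 2.0 kcal/mol. We change the treatment of the low modes and arrive at a barrier in free energy (low modes after Grimme, 1 atm) above the reactant at its lowest located minimum at ωB97M-V/def2-TZVP//B3LYP-D3(BJ)/def2-SVP in the gas phase that comes to 43.8 kcal/mol. We change the standard state as well, and the two free energies appear as a barrier in free energy (harmonic, 1 M) above the reactant at its lowest located minimum at ωB97M-V/def2-TZVP//B3LYP-D3(BJ)/def2-SVP in the gas phase that comes to 43.9 kcal/mol and a barrier in free energy (low modes after Grimme, 1 M) above the reactant at its lowest located minimum at ωB97M-V/def2-TZVP//B3LYP-D3(BJ)/def2-SVP in the gas phase that comes to 43.8 kcal/mol.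

Where does the count begin? So far, every figure has started from the reactant at its lowest located minimum. The path itself begins at a minimum of its own, at its reactant end. Counting from that point, we write a barrier in electronic energy above the minimum at the reactant end of the path at ωB97M-V/def2-TZVP//B3LYP-D3(BJ)/def2-SVP in the gas phase that comes to 40.6 kcal/mol.

Where does the step lead? We record a reaction energy of 5.5 kcal/mol in electronic energy between the minima at the two ends of the path at B3LYP-D3(BJ)/def2-SVP in the gas phase. We also record a reaction energy of 3.0 kcal/mol in electronic energy between the minima at the two ends of the path at ωB97M-V/def2-TZVP//B3LYP-D3(BJ)/def2-SVP in the gas phase.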